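For the reaction `C[CH:6]=[N+:7]=[N-:8].CS(=O)(=O)/[CH:3]=[CH:4]/C>>CS(=O)(=O)[C@@H:3]1[N:8]=[N:7][C@H:6](C)[C@H:4]1C`, how high is the barrier at each level of theory on one set of geometries, and what is the reaction energy at each?

Two bonds have to be made, C6-C4 and N8-C3. No bond has to be broken outright as drawn: C6-N7 drops to a single bond, and C4-C3 drops to a single bond. C3 carries the methylsulfonyl group, while C4 and C6 each carry a methyl group. C3, C4, C6, N7 and N8 make up a ring of five atoms in the product, with N7 and N8 joined by a double bond. As drawn, from left to right, this step is a 1,3-dipolar cycloaddition of a diazo compound to an alkene.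

The saddle point and the minima on both sides were optimised at B3LYP-D3(BJ)/def2-SVP in the gas phase, and each further level is a single point on those geometries. How high is the barrier at the geometry's own level, and how far does the number differ at the others?

The setting, unless another is named: electronic energy, B3LYP-D3(BJ)/def2-SVP, the gas phase, with a barrier measured from the separated molecules. In the calculation the step faces a barrier that comes to 3.9 kcal/mol in electronic energy above the separated molecules at B3LYP-D3(BJ)/def2-SVP in the gas phase. The step as a whole carries a reaction energy of -38.7 kcal/mol in electronic energy between the separate, relaxed molecules of the two sides at B3LYP-D3(BJ)/def2-SVP in the gas phase. What part does the dispersion term play in that barrier? At B3LYP-D3(BJ)/def2-SVP, in electronic energy, the D3(BJ) dispersion term lowers the barrier, counted from the separated molecules, by 9.6 kcal/mol.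

Next in line stands the same functional in its plain form, on the same basis set. The calculation now arrives at a barrier that comes to 13.5 kcal/mol in electronic energy above the separated molecules at B3LYP/def2-SVP//B3LYP-D3(BJ)/def2-SVP in the gas phase. For the whole step there is a reaction energy of -29.8 kcal/mol in electronic energy between the separate, relaxed molecules of the two sides at B3LYP/def2-SVP//B3LYP-D3(BJ)/def2-SVP in the gas phase.

Now the functional stays and the basis set changes. That single point carries a barrier that comes to 13.2 kcal/mol in electronic energy above the separated molecules at B3LYP/6-31G(d)//B3LYP-D3(BJ)/def2-SVP in the gas phase. Beside it stands a reaction energy of -31.7 kcal/mol in electronic energy between the separate, relaxed molecules of the two sides at B3LYP/6-31G(d)//B3LYP-D3(BJ)/def2-SVP in the gas phase. Going from B3LYP-D3(BJ)/def2-SVP to B3LYP/6-31G(d)//B3LYP-D3(BJ)/def2-SVP, in electronic energy in the gas phase, raises the barrier, counted from the separated molecules, by 9.3 kcal/mol.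

A different functional comes next, on that same basis set. Here the step faces a barrier that comes to 5.9 kcal/mol in electronic energy above the separated molecules at M06-2X/6-31G(d)//B3LYP-D3(BJ)/def2-SVP in the gas phase. Beside it stands a reaction energy of -45.4 kcal/mol in electronic energy between the separate, relaxed molecules of the two sides at M06-2X/6-31G(d)//B3LYP-D3(BJ)/def2-SVP in the gas phase. Going from B3LYP-D3(BJ)/def2-SVP to M06-2X/6-31G(d)//B3LYP-D3(BJ)/def2-SVP, in electronic energy in the gas phase, raises the barrier, counted from the separated molecules, by 2.0 kcal/mol.

One level remains, with its own functional and its own basis set. The last single point carries a barrier that comes to 6.7 kcal/mol in electronic energy above the separated molecules at PBE0-D3(BJ)/def2-TZVP//B3LYP-D3(BJ)/def2-SVP in the gas phase. Its companion is a reaction energy of -41.6 kcal/mol in electronic energy between the separate, relaxed molecules of the two sides at PBE0-D3(BJ)/def2-TZVP//B3LYP-D3(BJ)/def2-SVP in the gas phase. Going from B3LYP-D3(BJ)/def2-SVP to PBE0-D3(BJ)/def2-TZVP//B3LYP-D3(BJ)/def2-SVP, in electronic energy in the gas phase, raises the barrier, counted from the separated molecules, by 2.8 kcal/mol.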